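Which bonds have to be made and broken in `C[Si](C)(C)C[CH2:2][S:5][S@:7](C)=[O:9]>>C[S:7][OH:9].C[Si](C)(C)C[CH:2]=[S:5]`? H2-O9 has to form, and H2-C2 and S5-S7 have to break. Read off the drawing, C2-S5 rises to a double bond and S7-O9 drops to a single bond. S7 keeps its methyl group and O9, and H2 ends up on O9. The trimethylsilyl group at the end of the chain is carried through unchanged as drawn.

As drawn, from left to right, this step is a syn elimination of a thiosulfinate over five centres, giving a thiocarbonyl compound and a sulfenic acid.

Before any barrier for this step is quoted, a sceptic asks where the structures come from. The saddle point and the minima on both sides were optimised at B3LYP-D3(BJ)/def2-SVP in gas phase, and at that saddle point the reacting atoms form a ring of five atoms. Every other level named below is a single point on those geometries. What, then, does each level give for the barrier? Does the sign of the reaction energy stay the same from level to level? And how large is each shift against the geometry's own level?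

One convention comes first: what follows is electronic energy at B3LYP-D3(BJ)/def2-SVP in the gas phase wherever nothing else is named, with each barrier counted from the minimum at the reactant end of the path. The starting number for the step is a barrier of 15.8 kcal/mol in electronic energy above the minimum at the reactant end of the path at B3LYP-D3(BJ)/def2-SVP in the gas phase. What does the first single point give? The calculation arrives at a barrier of 17.6 kcal/mol in electronic energy above the minimum at the reactant end of the path at B3LYP/6-31G(d)//B3LYP-D3(BJ)/def2-SVP in the gas phase. Does the second single point give the same number? It stands at a barrier of 19.5 kcal/mol in electronic energy above the minimum at the reactant end of the path at B3LYP-D3(BJ)/6-31G(d)//B3LYP-D3(BJ)/def2-SVP in the gas phase. The third single point remains to be asked, and it brings a barrier of 23.6 kcal/mol in electronic energy above the minimum at the reactant end of the path at PBE0-D3(BJ)/def2-TZVP//B3LYP-D3(BJ)/def2-SVP in the gas phase.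

Now the two ends of the path, taken in the same sequence of levels. Where does the product side stand against the reactant side? The starting figure is a reaction energy of -3.6 kcal/mol in electronic energy between the minima at the two ends of the path at B3LYP-D3(BJ)/def2-SVP in the gas phase. The first single point has a reaction energy of -1.5 kcal/mol in electronic energy between the minima at the two ends of the path at B3LYP/6-31G(d)//B3LYP-D3(BJ)/def2-SVP in the gas phase. The second has a reaction energy of 0.6 kcal/mol in electronic energy between the minima at the two ends of the path at B3LYP-D3(BJ)/6-31G(d)//B3LYP-D3(BJ)/def2-SVP in the gas phase. The third has a reaction energy of 10.6 kcal/mol in electronic energy between the minima at the two ends of the path at PBE0-D3(BJ)/def2-TZVP//B3LYP-D3(BJ)/def2-SVP in the gas phase.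

Back to the barrier, and to the question of size: how many kilocalories separate each single point from the geometry's own level? Set against B3LYP-D3(BJ)/def2-SVP, B3LYP/6-31G(d)//B3LYP-D3(BJ)/def2-SVP raises the barrier, counted from the minimum at the reactant end of the path, by 1.8 kcal/mol, both in electronic energy in the gas phase. For the second single point, set against B3LYP-D3(BJ)/def2-SVP, B3LYP-D3(BJ)/6-31G(d)//B3LYP-D3(BJ)/def2-SVP raises the barrier, counted from the minimum at the reactant end of the path, by 3.7 kcal/mol, both in electronic energy in the gas phase. And for the third, set against B3LYP-D3(BJ)/def2-SVP, PBE0-D3(BJ)/def2-TZVP//B3LYP-D3(BJ)/def2-SVP raises the barrier, counted from the minimum at the reactant end of the path, by 7.8 kcal/mol, both in electronic energy in the gas phase.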